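`O=C[C:3]([CH:6]=[CH2:5])=[CH2:2].c1ccc([CH:8]=[S:9])cc1`

The bonds to make and break, C2-C8, C5-S9 and C8-S9, are labelled in this drawing: `O=C[C:3]([CH:6]=[CH2:5])=[CH2:2].c1ccc([CH:8]=[S:9])cc1>>O=C[C:3]1=[CH:6][CH2:5][S:9][C@H:8](c2ccccc2)[CH2:2]1`. The step drawn here, read from left to right, is a hetero-Diels-Alder reaction of a diene with a thiocarbonyl compound. The diene, `[CH2:5]=[CH:6][C:3](=[CH2:2])C=O`, is a four-carbon chain running C2, C3, C6, C5, with double bonds C2-C3 and C6-C5 on the left-hand side, and C2 and C5 are its two methylene ends. An aldehyde group sits on the inner carbon C3, and C6 carries one hydrogen. The partner, `[S:9]=[CH:8]c1ccccc1`, is thiobenzaldehyde: C8 is double-bonded to the sulfur S9 and bears a phenyl group and one hydrogen. The product, `O=C[C:3]1=[CH:6][CH2:5][S:9][C@H:8](c2ccccc2)[CH2:2]1`, is a single molecule holding a six-membered ring with one sulfur atom in it. Two bonds form: C2-C8 links one methylene end of the diene to the thiocarbonyl carbon, and C5-S9 links the other methylene end to the sulfur. C8-S9 drops to a single bond. C2-C3 and C6-C5 each drop to a single bond, and C3-C6 rises to a double bond, which puts the aldehyde group on a ring alkene carbon. C8 is a stereocentre in the product, drawn with one configuration. Electronic energies in the gas phase are used throughout; reaction energies are differences between the separate, relaxed molecules of the two sides; both levels are run on one set of geometries, from B3LYP-D3(BJ)/def2-SVP. At B3LYP-D3(BJ)/def2-SVP this step's reaction energy is -39.7 kcal/mol; at ωB97M-V/def2-TZVP it is -44.0 kcal/mol: a shift of -4.3 kcal/mol. In this class, with 160 steps counted, shifts run from -5.9 kcal/mol to -1.6 kcal/mol in eight cases of ten, with a median of -3.8 kcal/mol; not among those counted, this step lies inside that span. With a further step of this class in hand, its reaction energy at B3LYP-D3(BJ)/def2-SVP less 3.8 kcal/mol stands for the one at ωB97M-V/def2-TZVP, give or take 2.2 kcal/mol, that span's farthest reach from its median; the margin tells how well the one level can stand in for the other in this class, not how accurate either is; the margin, 2.2 kcal/mol, is more than half of the median's 3.8 kcal/mol: the rule tells which way the reaction energy shifts rather than by how much. This step by the rule: -39.7 kcal/mol less 3.8 kcal/mol comes to -43.5 kcal/mol; at ωB97M-V/def2-TZVP the calculation gives -44.0 kcal/mol; the two values lie 0.5 kcal/mol apart, inside the margin; if the 3.8 kcal/mol is left out, the gap comes to 4.3 kcal/mol.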